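`Cl[C:3]1=[CH:7]C[CH:9]=[CH:2]1.C[C:4](c1ncco1)=[S:6]`

Let us draw the ring of six atoms in which the bonds change: C7, C3, C2, C9, S6 and C4. The step as drawn is `Cl[C:3]1=[CH:7]C[CH:9]=[CH:2]1.C[C:4](c1ncco1)=[S:6]>>C[C@@:4]1(c2ncco2)[C@H:7]2C[C@H:9]([CH:2]=[C:3]2Cl)[S:6]1`. The step drawn here, read from left to right, is a hetero-Diels-Alder reaction of a diene with a thiocarbonyl compound. Partner A is `Cl[C:3]1=[CH:7]C[CH:9]=[CH:2]1`, which bears C2, C3, C7 and C9, and partner B is `C[C:4](=[S:6])c1ncco1`, which bears C4 and S6.

Take the left side. In partner A, C7 is double-bonded to C3 and C9 to C2, a single bond joins C3 to C2, and a methylene group links C7 and C9, closing a five-membered ring. Chlorine is attached to C3. In partner B, C4 carries a methyl group and an oxazole ring and is double-bonded to S6.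

Now the right side. Two bonds form, C7-C4 and C9-S6. C4-S6 drops to a single bond, C7-C3 and C2-C9 each drop to a single bond, and C3-C2 rises to a double bond. We have two questions on the board: do the new bonds close in one go, and does one of them run ahead of the other?

We turn to the transition state, where the reacting atoms form a ring of six and the shape is endo. The saddle point shows 2.28 Å for C7-C4 and 2.42 Å for C9-S6 at the transition state. The finished ring has C7-C4 measuring 1.59 Å at the product end of the path and C9-S6 measuring 1.89 Å.

How far has each new bond come? For this we need a convention: the charges are IAO charges and the bond orders are of Wiberg's kind, in the IAO basis, at B3LYP-D3(BJ)/def2-SVP. In the calculation, C7-C4 has made 36% of its change in bond order at the transition state, and C9-S6 has made 41% of its change in bond order. C9-S6 and C7-C4 are about equally far along at the transition state. And over the whole path? Along the path C9-S6 and C7-C4 change together, and the path runs in one stage. Where on that path do we stand? This is an early transition state, and the two forming bonds have made 38% of their change in bond order on average at the transition state.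

Which partner gives electrons? Partner A has given up 0.18 e of charge at the transition state, and partner B has taken up 0.18 e of charge at the transition state.

What does it cost to bend each partner into shape? Energies enter here, so we fix our terms: energies are given in electronic energy at ωB97X-D/def2-SVP//B3LYP-D3(BJ)/def2-SVP in the gas phase and a barrier is counted from the separated molecules, unless something else is named. The electronic distortion energy of partner B at B3LYP-D3(BJ)/def2-SVP in the gas phase, 8.2 kcal/mol, is smaller than that of partner A, 14.6 kcal/mol. Once bent, the two partners meet with an electronic interaction energy of -21.9 kcal/mol between the two distorted partners at the transition state at B3LYP-D3(BJ)/def2-SVP in the gas phase.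

How high is the climb from the separated molecules? The calculation gives a barrier of 5.9 kcal/mol above the separated molecules, in electronic energy at ωB97X-D/def2-SVP//B3LYP-D3(BJ)/def2-SVP in the gas phase.

And where does the step end? It ends with a reaction energy of -29.2 kcal/mol between the separate, relaxed molecules of the two sides, in electronic energy at ωB97X-D/def2-SVP//B3LYP-D3(BJ)/def2-SVP in the gas phase.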